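`CC(C)C[CH2:9][C:6][O:1]C`

Let us start with what stands on the board. C6 is the carbene carbon: it carries the methoxy group through O1, and its other neighbour is C9. C9 is a methylene carbon that holds H9, one more hydrogen and an isobutyl chain. We draw the step like this: `CC(C)C[CH2:9][C:6][O:1]C>>CC(C)C/[CH:9]=[CH:6]/[O:1]C`.

The step drawn here, read from left to right, is a 1,2-shift of hydrogen in a singlet carbene.

Reading across the arrow, H9 moves from C9 to C6. The H9-C9 bond breaks, the H9-C6 bond forms, and C9-C6 rises to a double bond. The methoxy group stays on C6, and the isobutyl chain stays on C9. There is one molecule here, with no partner to separate from.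

One saddle point joins these two structures, and we can still quote more than one barrier for it. So let us write down the questions. How high is the climb? From which starting point do we count it? And what happens to the number when we keep the geometries and change the level?

We fix our convention now: energies are given in electronic energy at ωB97M-V/def2-TZVP//B3LYP-D3(BJ)/def2-SVP in the gas phase, unless something else is named, and a barrier is counted from the reactant at its lowest located minimum. For this carbene, the calculation finds a barrier of 21.0 kcal/mol in electronic energy above the reactant at its lowest located minimum at ωB97M-V/def2-TZVP//B3LYP-D3(BJ)/def2-SVP in the gas phase.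

Now the starting point. The path has a minimum of its own at its reactant end, and we can count from there too. From that point, the same saddle point carries a barrier of 20.3 kcal/mol in electronic energy above the minimum at the reactant end of the path at ωB97M-V/def2-TZVP//B3LYP-D3(BJ)/def2-SVP in the gas phase.

Next comes the level of theory. We leave the structures untouched and put the levels side by side. With the saddle point and the minima on both sides kept as optimised at B3LYP-D3(BJ)/def2-SVP, the barrier in electronic energy above the reactant at its lowest located minimum in the gas phase comes to 20.0 kcal/mol at B3LYP-D3(BJ)/def2-SVP, 21.9 kcal/mol at M06-2X/6-31G(d), 20.1 kcal/mol at M06-2X/def2-TZVP, 21.3 kcal/mol at ωB97X-D/6-311+G(d,p) and 21.0 kcal/mol at ωB97M-V/def2-TZVP.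

Let us take the shifts against the geometry's own level one at a time. We begin with this one: going from B3LYP-D3(BJ)/def2-SVP to M06-2X/6-31G(d)//B3LYP-D3(BJ)/def2-SVP, in electronic energy in the gas phase, raises the barrier, counted from the reactant at its lowest located minimum, by 1.9 kcal/mol. Next on the board, going from B3LYP-D3(BJ)/def2-SVP to M06-2X/def2-TZVP//B3LYP-D3(BJ)/def2-SVP, in electronic energy in the gas phase, moves the barrier, counted from the reactant at its lowest located minimum, by 0.1 kcal/mol, which counts as about the same. And for our remaining comparison, going from B3LYP-D3(BJ)/def2-SVP to ωB97X-D/6-311+G(d,p)//B3LYP-D3(BJ)/def2-SVP, in electronic energy in the gas phase, raises the barrier, counted from the reactant at its lowest located minimum, by 1.3 kcal/mol.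

Where does the step lead? It leads to `CO/C=C/CC(C)C`. The path has a -51.7 kcal/mol reaction energy in electronic energy between the minima at the two ends of the path at B3LYP-D3(BJ)/def2-SVP in the gas phase. It also has a -48.3 kcal/mol reaction energy in electronic energy between the minima at the two ends of the path at ωB97M-V/def2-TZVP//B3LYP-D3(BJ)/def2-SVP in the gas phase.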